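Which bonds does this step make and change, and how does it stand within its class? On the left, `CC(=O)[N-:5][N+:8](C)=[CH2:7]` has an acetyl group on N5, which bears the negative formal charge, and a methyl group on N8, which bears the positive one; C7 is a methylene end, double-bonded to N8. Beside it, `N#CC[CH:1]=[CH2:9]` has a cyanomethyl group and one hydrogen on C1, and C9 is a methylene end, double-bonded to C1. On the right stands `CC(=O)[N:5]1[N:8](C)[CH2:7][C@@H:1](CC#N)[CH2:9]1`. As drawn, from left to right, this step is a 1,3-dipolar cycloaddition of an azomethine imine to an alkene. Two new bonds are present on the product side: C7-C1 joins the methylene end of the azomethine imine to the substituted alkene carbon, and N5-C9 joins the acylated nitrogen to the methylene end of the alkene. C7-N8 drops to a single bond, and C1-C9 drops to a single bond. Neither N5 nor N8 bears a formal charge in the product. The product is a five-membered ring with two neighbouring nitrogen atoms. C1 is now a stereocentre in the ring, with the cyanomethyl group as its substituent, and the drawing gives its configuration. Only the level of the energy changes: the geometries are those of B3LYP-D3(BJ)/def2-SVP; electronic energies in the gas phase are used throughout; a reaction energy is the difference between the separate, relaxed molecules of the two sides. For this step the calculation gives a reaction energy of -46.5 kcal/mol at M06-2X/def2-TZVP and of -48.8 kcal/mol at ωB97M-V/def2-TZVP, a shift of -2.3 kcal/mol. In this class, with 238 steps counted, the shift has a median of -2.9 kcal/mol, eight of ten from -3.4 kcal/mol to -2.3 kcal/mol; among those counted, this step lies at the upper end of that span. Given a further step of the class, take 2.9 kcal/mol off its reaction energy at M06-2X/def2-TZVP to estimate the one at ωB97M-V/def2-TZVP; the margin is 0.6 kcal/mol, as far as that span reaches from the median; such a margin covers the move from one level to the other and says nothing of the error left at the second. On this step: -46.5 kcal/mol less 2.9 kcal/mol gives -49.4 kcal/mol, against -48.8 kcal/mol at ωB97M-V/def2-TZVP; the difference, 0.6 kcal/mol, is inside the margin.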